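I start with what is drawn. The diene is `CS(=O)(=O)[C:8]([CH:5]=[CH2:9])=[CH2:2]`. The methylsulfonyl group sits on C8, an inner carbon. C8 carries the methylene end C2, and its neighbour C5 carries the other methylene end, C9. The partner is `CC(=O)OC[CH:6]=[O:3]`. Its carbonyl carbon C6 holds one hydrogen and the acetoxymethyl group, and O3 is the carbonyl oxygen. The two ends of the diene differ: C2 stands next to the sulfonyl-bearing carbon, and C9 stands beyond C5.

The two ends of the aldehyde can meet the two ends of the diene in two ways. I write the first: `CS(=O)(=O)[C:8]([CH:5]=[CH2:9])=[CH2:2].CC(=O)OC[CH:6]=[O:3]>>CC(=O)OC[C@@H:6]1[CH2:9][CH:5]=[C:8](S(C)(=O)=O)[CH2:2][O:3]1`. Here C9-C6 forms and C2-O3 forms, and the ring ends up as `CC(=O)OC[C@@H:6]1[CH2:9][CH:5]=[C:8](S(C)(=O)=O)[CH2:2][O:3]1`, with O3 on the carbon next to the sulfonyl-bearing one. That is the para pairing. I write the second: `CS(=O)(=O)[C:8]([CH:5]=[CH2:9])=[CH2:2].CC(=O)OC[CH:6]=[O:3]>>CC(=O)OC[C@H:6]1[CH2:2][C:8](S(C)(=O)=O)=[CH:5][CH2:9][O:3]1`. Here C2-C6 forms and C9-O3 forms, and the ring ends up as `CC(=O)OC[C@H:6]1[CH2:2][C:8](S(C)(=O)=O)=[CH:5][CH2:9][O:3]1`. That is the meta pairing. Both rings are six-membered and hold one oxygen. In both pairings C5-C8 rises to a double bond, while C9-C5, C8-C2 and C6-O3 drop to single bonds. Each pairing comes in two forms, endo and exo, named for the acetoxymethyl group. That makes four paths with two new bonds each.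

What would one guess from the drawings alone? The forecaster reasoned that the sulfonyl group would make C2 the electron-poor end of the diene. It reasoned that O3 should go onto C2 and C6 onto C9. The forecaster expected that both para paths would lie below both meta paths. It thought that the meta pairing would oppose the polarization set up by the sulfonyl group. The forecaster expected that endo para would edge out exo para. It reasoned that the endo contact would be mildly stabilizing there. The forecaster thought that exo meta would lie below endo meta. It judged that endo meta would have the highest barrier of the four.

Now the energies: unless the sentence names something else, read every energy as electronic energy at ωB97M-V/def2-TZVP on geometries from B3LYP-D3(BJ)/def2-SVP in the gas phase and every barrier as measured from the separated molecules. The blind forecast that the barriers would rise in the order the endo para path, the exo para path, the exo meta path and the endo meta path does not hold: in rising order of the barrier in electronic energy above the separated molecules at ωB97M-V/def2-TZVP//B3LYP-D3(BJ)/def2-SVP in the gas phase: the endo para path, 19.8 kcal/mol; the endo meta path, 21.1 kcal/mol, and the exo para path, 21.8 kcal/mol, about the same; the exo meta path, 24.7 kcal/mol.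

I want the structures behind those barriers. Now the transition states, and the bond orders are of Wiberg's kind, in the IAO basis, at B3LYP-D3(BJ)/def2-SVP. I take the endo para path. Its transition state shows lengths of 2.11 Å for C9-C6 and 1.94 Å for C2-O3 at the transition state of the endo para path. C9-C6 has made 42% of its change in bond order, and C2-O3 has made 42% of its change in bond order.

I switch to the endo meta path, where the carbon-carbon bond is C2-C6. Its transition state has lengths of 2.07 Å for C2-C6 and 1.96 Å for C9-O3 at the transition state of the endo meta path. C2-C6 has made 45% of its change in bond order, and C9-O3 has made 41% of its change in bond order.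

The exo meta path makes the same two bonds. Here I find lengths of 2.06 Å for C2-C6 and 2.01 Å for C9-O3 at the transition state of the exo meta path. C2-C6 has made 46% of its change in bond order, and C9-O3 has made 40% of its change in bond order.

That leaves the exo para path, back with C9-C6 and C2-O3. Its transition state has lengths of 2.13 Å for C9-C6 and 1.98 Å for C2-O3 at the transition state of the exo para path. C9-C6 has made 43% of its change in bond order, and C2-O3 has made 39% of its change in bond order.

Where does each transition state sit on its path? The transition state is central in all four paths. How do the two new bonds compare on the para paths? At the transition state of the endo para path, C2-O3 and C9-C6 are about equally far along. At the transition state of the exo para path, C9-C6 and C2-O3 are about equally far along.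

Now I settle the two endo paths. The endo para path is favoured over the endo meta path, of the paths computed, and the barrier in electronic energy above the separated molecules at ωB97M-V/def2-TZVP//B3LYP-D3(BJ)/def2-SVP in the gas phase of the endo meta path lies 1.3 kcal/mol above that of the endo para path. I set the exo paths beside that. The barrier in electronic energy above the separated molecules at ωB97M-V/def2-TZVP//B3LYP-D3(BJ)/def2-SVP in the gas phase of the exo para path lies 2.0 kcal/mol above that of the endo para path. The barrier in electronic energy above the separated molecules at ωB97M-V/def2-TZVP//B3LYP-D3(BJ)/def2-SVP in the gas phase of the exo meta path lies 4.9 kcal/mol above that of the endo para path. The series shows a range of 4.9 kcal/mol between the lowest and the highest value of the barrier in electronic energy above the separated molecules at ωB97M-V/def2-TZVP//B3LYP-D3(BJ)/def2-SVP in the gas phase in the series.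

Only some of the levels tried name that same path, and I keep the level beside the claim. The endo para path also has a barrier of 13.6 kcal/mol in electronic energy above the separated molecules at B3LYP-D3(BJ)/def2-SVP in the gas phase on the endo para path. The endo meta path has a barrier of 12.8 kcal/mol in electronic energy above the separated molecules at B3LYP-D3(BJ)/def2-SVP in the gas phase on the endo meta path. The exo para path has a barrier of 16.2 kcal/mol in electronic energy above the separated molecules at B3LYP-D3(BJ)/def2-SVP in the gas phase on the exo para path. The exo meta path has a barrier of 17.1 kcal/mol in electronic energy above the separated molecules at B3LYP-D3(BJ)/def2-SVP in the gas phase on the exo meta path.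

I finish with the products. In rising order of the reaction energy in electronic energy between the separate, relaxed molecules of the two sides at ωB97M-V/def2-TZVP//B3LYP-D3(BJ)/def2-SVP in the gas phase: the endo meta path, -32.4 kcal/mol, and the exo meta path, -32.4 kcal/mol, about the same; the endo para path, -30.4 kcal/mol, and the exo para path, -30.4 kcal/mol, about the same. Does the reaction energy go along with the barrier here? Among the four paths, in every pair that differs in both, the lower barrier in electronic energy above the separated molecules at ωB97M-V/def2-TZVP//B3LYP-D3(BJ)/def2-SVP in the gas phase goes with the higher reaction energy between the separate, relaxed molecules of the two sides; in two further pairs the barrier differs though the reaction energy does not.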